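Notes to self on the fragmentation of `NCC(=O)CC(=O)O`. Written with labels it is `O=[C:6](C[C:4](O)=[O:3])[CH2:1][NH2:8]`, and the whole step is `O=[C:6](C[C:4](O)=[O:3])[CH2:1][NH2:8]>>O=[C:6]1C[C:4]1(O)[OH:3].[NH:8]=[CH2:1]`. Start from the drawings. The ketone carbon C6 carries the aminomethyl arm through C1 on one side and an unlabelled methylene on the other, and that methylene leads on to the acid carbon C4. C4 has a hydroxyl oxygen and the doubly bonded O3. The nitrogen N8 sits on C1 and holds H8.

On the product side there are two molecules, `O=[C:6]1C[C:4]1(O)[OH:3]` and `[CH2:1]=[NH:8]`. Two bonds form: C4-C6 closes, and O3-H8 is a new bond. Two bonds break: C1-C6 is lost, and N8-H8 breaks. C4-C6 closes across the methylene, so the ring in the carbon product has three members. In the same step C1-N8 rises to a double bond and C4-O3 drops to a single bond. Going round O3, C4, C6, C1, N8, H8 gives the ring of six reacting atoms at the saddle point.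

How high is the barrier, if I only have relatives of this reaction to go by? What makes them relatives at all?

The class is defined by the bonds that form, break and change their bond order (C4-C6 and O3-H8 form, C1-C6 and N8-H8 break, and C1-N8 and C4-O3 change their bond order), by one reactant molecule and by the RGD1 data set, computed anew at B3LYP-D3(BJ)/def2-SVP; nothing else is shared by rule. The numbers of the class are counted over 47 of the reactions of this class from the RGD1 data set that we have computed anew, each with a path of our own that joins its two ends.

Convention for energies in these notes: unless something else is named, an energy here is an electronic energy at ωB97M-V/def2-TZVP on geometries from B3LYP-D3(BJ)/def2-SVP in the gas phase, and a barrier is counted from the minimum at the reactant end of the path.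

How close does the card come when tested on its own entries? That test yields a mean absolute error of 12.1 kcal/mol for the card's own estimate of the barrier in electronic energy (the median of the other members), each member left out in turn.

The anchor itself is a median barrier of the class of 69.4 kcal/mol in electronic energy above the minimum at the reactant end of the path.

Now the transfer to my molecule: the class card's estimate of 69.3 kcal/mol for the barrier in electronic energy above the minimum at the reactant end of the path at ωB97M-V/def2-TZVP//B3LYP-D3(BJ)/def2-SVP in the gas phase, made without this reaction, came out 28.5 kcal/mol too low.

For the case itself the calculation finds a barrier of 97.8 kcal/mol in electronic energy above the minimum at the reactant end of the path at ωB97M-V/def2-TZVP//B3LYP-D3(BJ)/def2-SVP in the gas phase. The step ends with a reaction energy of 69.8 kcal/mol in electronic energy between the minima at the two ends of the path at ωB97M-V/def2-TZVP//B3LYP-D3(BJ)/def2-SVP in the gas phase.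

Lengths next, carbon skeleton to begin with. For the closing bond, the class card's estimate of 1.99 Å for C4-C6 at the transition state, made without this reaction, came out 0.35 Å too long. The optimised saddle point has a C4-C6 distance of 1.64 Å at the transition state. For the bond to the departing arm, the spread over the card runs between a 10th-percentile C1-C6 length of 2.14 Å at the transition states of the class and a 90th-percentile C1-C6 length of 2.52 Å. For my case, the class card's estimate of 2.38 Å for C1-C6 at the transition state, made without this reaction, came out 0.23 Å too short. The computed geometry shows a C1-C6 distance of 2.61 Å at the transition state.

Then the hydrogen. Over the card I note a 10th-percentile O3-H8 length of 1.07 Å at the transition states of the class, a median O3-H8 length of 1.57 Å and a 90th-percentile O3-H8 length of 1.73 Å. Here, the class card's estimate of 1.57 Å for O3-H8 at the transition state, made without this reaction, came out 0.03 Å too long, next to an O3-H8 distance of 1.54 Å at the transition state. On the nitrogen side, the class card's estimate of 1.08 Å for N8-H8 at the transition state, made without this reaction, came out 0.01 Å too short, and the saddle point itself has an N8-H8 distance of 1.09 Å at the transition state.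

How far has the hydrogen transfer come relative to the carbon skeleton? For the wording, bond orders are Wiberg bond orders in the IAO basis, at B3LYP-D3(BJ)/def2-SVP. On the forming side, C4-C6 is further along than O3-H8 at the transition state, and at the transition state, N8-H8 is less advanced than C4-C6. On the breaking side, at the transition state, O3-H8 is less advanced than C1-C6, and at the transition state, N8-H8 is less advanced than C1-C6. Between the two bonds to hydrogen, at the transition state, N8-H8 and O3-H8 are about equally far along. Where on the path does the saddle point sit? By the computed path, the transition state is central.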